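In the reactant `[H]/N=[C:3](/N)[C:2](=[O:8])[NH:7]O` the carbonyl carbon C2 sits between two neighbours. On one side stands C3, an amidine carbon that is doubly bonded to an imine nitrogen and carries an amino group. On the other side stands N7, a nitrogen that bears one hydrogen and a hydroxyl group. C2 is also doubly bonded to O8. The products are `[O+:8]#[C-:2]` and `[H]/N=[C:3](/N)[NH:7]O`. Setting the two sides next to each other gives the list of changes: C2-C3 breaks, N7-C2 breaks, and N7-C3 forms, so that C2 keeps O8 as its only neighbour. The reacting atoms C2, C3 and N7 form a ring of three atoms at the transition state.

From the structures alone, the forecaster reasoned that the lone pair of N7 could reach toward C3. It reasoned that the amidine nitrogens would take up the charge arising there. The forecaster judged a shift across three centres to be geometrically demanding, and it thought that N7-C2 would have partial double-bond character from delocalisation of the nitrogen lone pair. The barrier should therefore be large, in the forecaster's view. The forecaster thought C2-C3 to be the weaker single bond, so it expected C2-C3 to be the more stretched of the two breaking bonds at the transition state. The bond N7-C2 was expected to be only partly stretched there.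

The saddle point and the energies are the RGD1 data set's: electronic energies at B3LYP-D3/TZVP in the gas phase, each side as the set optimised it, each molecule on its own. The set assigned the saddle point to this reaction with a trained classifier and reports no path followed from it at a DFT level. Bond orders (Wiberg, IAO basis) and IAO charges are ours, at B3LYP-D3(BJ)/def2-SVP on the set's geometries.

The optimised saddle point shows 2.21 Å for N7-C3 and 2.39 Å for C2-C3 and 1.47 Å for N7-C2 at the transition state. For the carbon-carbon distance, the forecast of 2.05 Å for C2-C3 is 0.34 Å shorter than the calculated value. The forecast of 1.70 Å for N7-C2 is 0.23 Å longer than the calculated value. The bond orders tell how far each bond has changed: C2-C3 has made 80% of its change in bond order, and N7-C2 has made 5% of its change in bond order. The forming bond is described in the same terms: N7-C3 has made 23% of its change in bond order. Turning to the two breaking bonds: the blind forecast that C2-C3 would be further along than N7-C2 at the transition state holds: C2-C3 is further along than N7-C2 at the transition state. Across all three, on average the three forming and breaking bonds stand at 36% of their change in bond order at the transition state, and the saddle point is early.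

What does this geometry cost? The calculation finds an 88.9 kcal/mol barrier above the reactant. On that height, the blind forecast of 48.0 kcal/mol for the barrier lies 40.9 kcal/mol under the calculated value. The comparison of the two sides comes out as a 19.5 kcal/mol reaction energy. For the back reaction there remains a 69.3 kcal/mol reverse barrier above the separate products.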